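How high is the barrier when this amide turns over, and what else has to move with it? Start from the drawing: `O=C(c1ccc2n(c1)c[c:4]([NH:2][C:1]([C:6](F)(F)[F:3])=[O:7])[n:5]2)c1cc2ccccc2[nH]1`. Both energies and geometries are those of a neural network potential named OrbMol v2. The far end of the molecule is an indole, its ring nitrogen still bearing hydrogen, and the carbon beside that nitrogen carries a ketone. The ketone carbon joins a six-membered ring, which shares an edge and a bridgehead nitrogen with a five-membered ring. In that five-membered ring sit C4 and N5, bonded to each other, and N2 hangs off C4. The step is a turn around the carbon-nitrogen bond of an N-aryl amide. The moving bond is C1-N2. On the nitrogen side stand C4, with its fused rings, and H2; on the carbon side stand O7 and C6, the carbon of a trifluoromethyl group, with F3 as one of its fluorines.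

The drawing gives the bonds and leaves the shape open. Which group on N2 faces O7 at each end of the motion? What does the moving bond do at the top? Does N2 stay in one plane with its neighbours? Do the ring system and the trifluoromethyl group sit still, or do they turn as well? And what does the climb cost? The potential mimics ωB97M-V with def2-TZVPD.

Take the ends first. At the outset C4 stands on the side of O7, and at the finish H2 does. At the top the dihedral angle O7-C1-N2-C4 comes to -63°; it is about 0° at the outset and about 170° at the finish. The torsion O7-C1-N2-H2 reads 66° at the top, against about 180° at the outset and about 10° at the finish. At the top both groups on N2 lean toward O7, one on each face of the carbonyl plane.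

Now the bond itself. C1-N2 is 1.35 Å at the outset, 1.43 Å at the top and 1.36 Å at the finish. The total of the bond angles around N2 goes from 360° at the outset to about 340° at the top and to 358° at the finish.

Then the neighbours. C4-N2 turns as well on the way. The tilt about C4-N2, counted from flat, goes from about 5° at the outset to about 40° at the top and to about 35° at the finish. A turn about C1-C6 comes with the motion. At the outset the torsion angle N2-C1-C6-F3 is about 105°, at the top 180°, at the finish about -65°. C1-C6 is 1.54 Å at the outset, 1.54 Å at the top and 1.55 Å at the finish.

Last, the cost. The scale is gas-phase electronic energy, from the starting minimum, except where stated. This amide faces a 20.8 kcal/mol barrier in electronic energy. The path began from a single starting conformer. The same step carries a barrier of 20.1 kcal/mol in free energy at 298 K, low modes after Grimme. Only one of the two ways over the top was followed. The end lies 7.1 kcal/mol above the start in electronic energy. In free energy at 298 K, the end minus the start is 6.6 kcal/mol. That leaves 13.7 kcal/mol in electronic energy for the reverse step.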